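`[N-:6]=[N+:8]=[O:4].C[C:7](C)=[CH:3]C=O>>C[C:7]1(C)[O:4][N:8]=[N:6][C@H:3]1C=O`

`[N-:6]=[N+:8]=[O:4].CC(=O)OC[CH:3]=[C:7](C)C>>CC(=O)OC[C@H:3]1[N:6]=[N:8][O:4][C:7]1(C)C`

The two reactions shown share their class: either one, taken from left to right as drawn, is a 1,3-dipolar cycloaddition of nitrous oxide to an alkene.

The single change between the two reactions is the group on C3: the formyl member carries a formyl group there, the acetoxymethyl member an acetoxymethyl group. The left-hand side of each reaction holds two separate molecules: nitrous oxide, its atoms running N6, N8, O4 with formal charges on N6 and N8, and an alkene whose double bond joins C3 to C7, with two methyl groups on C7. The right-hand side holds one molecule, a five-membered ring of C7, O4, N8, N6 and C3 that carries no formal charges. In both members two bonds form, O4-C7 and N6-C3, and these close the ring. C7-C3 and O4-N8 each drop to a single bond, and no bond is lost outright. On both sides of each reaction the varied group is attached directly to C3, an atom whose bonds change. In the formyl member the carbonyl carbon is bonded to C3, and its oxygen lies one bond further off. In the acetoxymethyl member a methylene carbon is bonded to C3, and the ester unit lies further off.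

The same structures, those optimised at B3LYP-D3(BJ)/def2-SVP, are used at both levels; what is compared throughout is the electronic reaction energy in the gas phase; a reaction energy is, for both members, the difference between the separate, relaxed molecules of the two sides, left-hand side subtracted from right-hand side; lower means further towards the negative; at 1.0 kcal/mol or less apart, two reaction energies are too close to call. The formyl member's reaction energy at B3LYP-D3(BJ)/def2-SVP amounts to -1.7 kcal/mol, the acetoxymethyl member's to -9.2 kcal/mol, so that the acetoxymethyl member lies 7.5 kcal/mol lower. The reaction energies at B3LYP-D3(BJ)/def2-TZVP are 1.7 kcal/mol (the formyl member) and -4.5 kcal/mol (the acetoxymethyl member); the two differ by 6.2 kcal/mol, with the acetoxymethyl member the lower. The acetoxymethyl member's reaction energy less the formyl member's equals the energy of an exchange on paper, in which the acetoxymethyl member's reaction runs forwards and the formyl member's backwards. From B3LYP-D3(BJ)/def2-SVP to B3LYP-D3(BJ)/def2-TZVP, +3.4 kcal/mol is the shift of the formyl member's reaction energy and +4.7 kcal/mol that of the acetoxymethyl member's; that takes the difference from -7.5 kcal/mol to -6.2 kcal/mol: a change of 1.3 kcal/mol. The count for this class covers 245 pairs built from 216 reactions: one reaction energy shifts by 3.9 kcal/mol and a pair's difference by 0.4 kcal/mol (median sizes); in eight pairs out of ten the difference changes by 0.8 kcal/mol at most; ranking is possible at B3LYP-D3(BJ)/def2-SVP for 179 pairs: at B3LYP-D3(BJ)/def2-TZVP the ranking comes out the same in 162, opposite in none, too close to call in 17; this pair was itself counted for the class. On a further pair from this class, take the difference at B3LYP-D3(BJ)/def2-TZVP to be its value at B3LYP-D3(BJ)/def2-SVP: within 0.8 kcal/mol of that value eight times out of ten; the ranking is kept in 162 of 179 ranked pairs; for a single reaction energy the median shift is 3.9 kcal/mol: at least twice a difference's 0.4 kcal/mol; the accuracy of either level is not what these counts test. Held against that rule, this pair's difference changes by 1.3 kcal/mol, outside the rule's 0.8 kcal/mol; at B3LYP-D3(BJ)/def2-SVP as at B3LYP-D3(BJ)/def2-TZVP, the lower reaction energy belongs to the acetoxymethyl member.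

How often such an estimate holds was counted on some computed cases of the class; for further cases it may hold less often.

On the same geometries the more reliable ωB97M-V/def2-TZVP gives reaction energies of -8.9 kcal/mol for the formyl member and -14.1 kcal/mol for the acetoxymethyl member. In electronic energy the step for the formyl member is therefore downhill, not uphill.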